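On both sides of this step sit the same pyrazole ring, with its methylbenzoyl group on nitrogen, and the same bromine on the carbocycle fused to that pyrazole. Here is the step: `Cc1cccc(C(=O)n2cc3c(n2)CC[C@H](Br)[C:3]3=[O:1])c1.[RuH2:6]<-1<-2(<-[NH:4](CC[P]1(C)C)CC[P]2(C)C)<-[C-]#[O+]>>Cc1cccc(C(=O)n2cc3c(n2)CC[C@H](Br)[C@H:3]3[O-:1])c1.[RuH+:6]<-1<-2(<-[C-]#[O+])<-[P](CC[NH:4]2CC[P]1(C)C)(C)C`. What happens here is the shift of a hydride from a pincer complex of ruthenium to a carbonyl group, as far as the ion pair. At the start the two drawn molecules form one complex. The energies and structures were produced by a neural network potential named OrbMol v2.

Start with the metal. The ligands of Ru6 at the start include carbon monoxide and an amine pincer with two dimethylphosphino arms. N4 is the amine nitrogen of that pincer and carries H4, and Ru6 holds a second hydride besides H6, which stays put. On the organic partner, C3 is the ketone carbon, bonded to O1 and sitting between the pyrazole ring and the carbon with the bromine.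

Now the moving atoms. In the drawing C3-H6 forms, and Ru6-H6 breaks. The drawing leaves it out, but at the end H6 is still held by Ru6 as well. The end drawing puts the negative charge on O1 and the positive charge on Ru6, and C3 now carries a defined configuration.

What happens to H4 along the way? H4 stays on N4, and at the end it holds O1 in an ion pair, and its own move was not followed. No bond lengths are given for the start and the end, as too few were checked.

How far has H6 travelled at the saddle? At the saddle point C3-H6 reads 1.61 Å, and Ru6-H6 is 1.79 Å at the saddle point. The angle Ru6-H6-C3 measures 149° at the saddle. At the transition state Ru6-N4 comes to 2.18 Å. What is O1 doing meanwhile? O1-C3 is 1.25 Å in the transition structure, and O1···H4 is 1.75 Å at the transition state. N4-H4 comes to 1.04 Å in the transition state. At the saddle point the angle N4-H4-O1 comes to 163°.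

What does all this cost? OrbMol v2 imitates ωB97M-V/def2-TZVPD; a small network trained at this level on similar steps corrected its electronic energies. Zero-point energy is not part of the electronic energies, and a hydrogen moves in this step. The measure is gas-phase electronic energy, from the starting minimum. The step passes through a saddle point 8.9 kcal/mol above the start. The start is one located arrangement of the partners, in one conformer, which need not be the lowest. Counted from the start, the final form is 4.3 kcal/mol higher, and the second minimum faces 4.6 kcal/mol for the reverse step.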